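The drawing to read is `C1C[N+:6]([O-:8])=[CH:4]C1.CN(C)C(=O)[C:9]#[N:7]>>CN(C)C(=O)[C:9]1=[N:7][C@@H:4]2CCC[N:6]2[O:8]1`. On the left stands a five-membered ring. Its nitrogen, N6, carries a positive formal charge, and O8, attached to N6, carries the negative one. C4 is the ring carbon double-bonded to N6, and it bears one hydrogen and a ring methylene group. In the second reactant, C9 is triply bonded to N7 and carries the dimethylamide group, joined through its carbonyl carbon.

The step drawn here, read from left to right, is a 1,3-dipolar cycloaddition of a nitrone to a nitrile.

Partner A is `[O-:8][N+:6]1=[CH:4]CCC1`, which bears C4, N6 and O8, and partner B is `CN(C)C(=O)[C:9]#[N:7]`, which bears N7 and C9.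

Which bonds change? C4-N7 forms and O8-C9 forms, and these two close a new ring across the partners. C4-N6 drops to a single bond. In the drawn product, N7-C9 stands as a double bond.

How does the change run along the path? Along the path the bonds change in one stage.

How long are the new contacts at the saddle point? The optimised structure has C4-N7 at 1.98 Å and O8-C9 at 1.88 Å at the transition state, and the reacting atoms there form a ring of five atoms. For comparison, the path ends with C4-N7 at 1.46 Å at the product end of the path and O8-C9 at 1.37 Å.

How far has each new bond come? The charges are IAO charges and the bond orders are of Wiberg's kind, in the IAO basis, at B3LYP-D3(BJ)/def2-SVP. In these terms, C4-N7 has made 43% of its change in bond order at the transition state, and O8-C9 has made 41% of its change in bond order. For the multiple bonds of the partners, the same structure shows a bond order of 1.33 for C4-N6 and a bond order of 2.39 for N7-C9.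

Where between reactant and product does this structure lie? On average the two forming bonds stand at 42% of their change in bond order, and this is a central transition state.

Which partner gives electrons? Partner A has given up 0.11 e of charge at the transition state, and partner B has taken up 0.11 e of charge at the transition state. The orbitals stand beside this: the gap from the HOMO of partner A to the LUMO of partner B at B3LYP-D3(BJ)/def2-SVP, 4.3 eV, is smaller than the gap from the HOMO of partner B to the LUMO of partner A at B3LYP-D3(BJ)/def2-SVP, 7.1 eV.

Energies come next. Energies are given in free energy (low modes after Grimme, 1 M) at PBE0-D3(BJ)/def2-SVP//B3LYP-D3(BJ)/def2-SVP in the gas phase, unless something else is named, and a barrier is counted from the separated molecules.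

What does it cost to bend each partner into shape, and what comes back? The 23.0 kcal/mol of electronic energy to distort partner A, the 8.3 kcal/mol of electronic energy to distort partner B and the electronic interaction energy of -26.6 kcal/mol between them add up to the barrier of 4.7 kcal/mol in electronic energy above the separated molecules at B3LYP-D3(BJ)/def2-SVP in the gas phase.

How high is the climb in free energy? The calculation gives a 15.7 kcal/mol barrier in free energy (low modes after Grimme, 1 M) above the separated molecules at PBE0-D3(BJ)/def2-SVP//B3LYP-D3(BJ)/def2-SVP in the gas phase.

Where does the step end? It closes with a reaction energy in free energy (low modes after Grimme, 1 M) between the separate, relaxed molecules of the two sides at PBE0-D3(BJ)/def2-SVP//B3LYP-D3(BJ)/def2-SVP in the gas phase that comes to -18.5 kcal/mol. For steps of this kind the more reliable ωB97M-V/def2-TZVP puts the reaction energy about 6 kcal/mol higher than PBE0-D3(BJ)/def2-SVP does, which would make it about -12 kcal/mol in free energy for this step. ωB97M-V/def2-TZVP also gives this step an electronic barrier of 7.1 kcal/mol.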